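`CC(C)(C)[C:5]1=[CH:2][C@H:6]2[N:1]=[N:11][C@:10]1(C)[N:7]=[N:3]2>>CC(C)(C)[c:5]1[c:10](C)[n:11][n:1][cH:6][cH:2]1.[N:3]#[N:7]`

`C[C@@:10]12C(C3CC3)=[CH:2][C@@H:6]([N:1]=[N:11]1)[N:3]=[N:7]2>>C[c:10]1c(C2CC2)[cH:2][cH:6][n:1][n:11]1.[N:3]#[N:7]`

The two reactions shown share their class: either one, taken from left to right as drawn, is a retro-Diels-Alder loss of dinitrogen from the bicyclic adduct of an azine and an alkyne.

The tert-butyl member and the cyclopropyl member share the same bicyclic skeleton on the left-hand side: two bridgehead carbons, C6 with its hydrogen and C10 with its methyl group, are tied by three two-atom bridges, N1 and N11, N3 and N7, and C2 and C5, each pair joined by a double bond. On the right-hand side of each reaction stand two molecules: a six-membered ring of C5, C10, N11, N1, C6 and C2, with its two nitrogens adjacent, and dinitrogen, made of N3 and N7. Two single bonds are gone, C10-N7 and N3-C6. No two atoms that are apart on the left are bonded on the right. The N7-N3 double bond rises to a triple bond. In the ring, written with alternating double bonds, C10-N11 and C6-N1 rise to double bonds and N1-N11 drops to a single bond. The one group that changes between the members is the group on C5, tert-butyl or cyclopropyl. On the left it sits next to C10, one end of C10-N7, and two bonds away from C6, the carbon end of N3-C6. On the right it stays on C5, beside C10 and its methyl group.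

Structures are not part of the comparison: reactants and products are those of B3LYP-D3(BJ)/def2-SVP, and so are the harmonic frequencies; reaction energies are ranked with their signs, the more negative being the lower, and not ranked at 1.0 kcal/mol or less apart; both reaction energies are defined alike: the difference between the separate, relaxed molecules of the two sides, with the left-hand side subtracted; the four reaction energies are computed at B3LYP-D3(BJ)/def2-SVP for the gas phase; zero-point correction means adding, for each molecule, the energy that its harmonic vibrations keep at absolute zero.

In electronic energy, -57.8 kcal/mol is computed as the reaction energy of the tert-butyl member, -59.1 kcal/mol as that of the cyclopropyl member, so that the cyclopropyl member lies 1.3 kcal/mol lower.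

In the zero-point-corrected energy the tert-butyl member shows a reaction energy of -60.0 kcal/mol, the cyclopropyl member one of -61.4 kcal/mol, so that the cyclopropyl member lies 1.4 kcal/mol lower.

Run the cyclopropyl member's reaction forwards and the tert-butyl member's backwards, on paper: the energy of that exchange is the cyclopropyl member's reaction energy less the tert-butyl member's.

The step from electronic energy to the zero-point-corrected energy changes the reaction energy of the tert-butyl member by -2.2 kcal/mol and that of the cyclopropyl member by -2.3 kcal/mol; that takes the difference from -1.3 kcal/mol to -1.4 kcal/mol: a change of 0.1 kcal/mol.

For 48 pairs from 35 reactions of the class, the median shift of a reaction energy is 2.4 kcal/mol in size, the median change of a difference 0.1 kcal/mol; eight in ten differences change by 0.2 kcal/mol or less; 26 pairs can be ranked in electronic energy, and in the zero-point-corrected energy the ranking is unchanged in 25, reversed in none and lost, as too close, in 1; this pair was itself counted.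

For one more pair from the class, carry the difference in electronic energy over unchanged; eight times out of ten the difference in the zero-point-corrected energy lies within 0.2 kcal/mol of that; the lower member stays the lower in 25 of 26 pairs that can be ranked; one reaction energy alone shifts by 2.4 kcal/mol in the median, at least double the 0.1 kcal/mol of a difference; what is measured is the change of the kind of energy, not the error of the harmonic treatment.

Held against that rule, this pair's difference changes by 0.1 kcal/mol, within the rule's 0.2 kcal/mol; and the cyclopropyl member keeps the lower reaction energy from electronic energy to the zero-point-corrected energy.

How often such an estimate holds was counted on some computed cases of the class; for further cases it may hold less often.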